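`O=[C:4]=[C:1](F)F.C1COC([C:3]#[CH:6])O1`

Two fluorines sit on C1 of the ketene `O=[C:4]=[C:1](F)F`, and C4, bonded to C1, carries the oxygen. The alkyne `C1COC([C:3]#[CH:6])O1` has a hydrogen on its end carbon C6, while C3 carries a five-membered ring with two oxygens in it. That ring stays untouched in the drawing, and so do the two fluorines. The product as drawn is `O=[C:4]1[C:1](F)(F)[CH:6]=[C:3]1C1OCCO1`. Reading across, C1-C6 and C4-C3 are the new bonds. C1-C4 drops to a single bond, and C3-C6, triple in the alkyne, is double in the product. C1, C4, C3 and C6 now make up a four-membered ring, with the oxygen still on C4, the two fluorines still on C1 and the ring with two oxygens still on C3. The step drawn here, read from left to right, is a [2+2] cycloaddition of a ketene with an alkyne to a cyclobutenone.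

As a synthetic chemist I want to know two things about a computed step like this. How high is the barrier, and how much does that number depend on the level used? And what does each level give for the reaction energy?

The structures come from one optimisation: the saddle point and the minima on both sides were found at B3LYP-D3(BJ)/def2-SVP, and every other level here is a single point on those structures. The setting, unless another is named: electronic energy, B3LYP-D3(BJ)/def2-SVP, the gas phase, with a barrier measured from the complex of the two partners. The step has a barrier of 10.4 kcal/mol above the complex of the two partners, in electronic energy at B3LYP-D3(BJ)/def2-SVP in the gas phase. The overall change carries a reaction energy that comes to -66.5 kcal/mol between the minima at the two ends of the path, in electronic energy at B3LYP-D3(BJ)/def2-SVP in the gas phase.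

Now the method changes. The ring closure has a barrier of 11.9 kcal/mol above the complex of the two partners, in electronic energy at M06-2X/6-31G(d)//B3LYP-D3(BJ)/def2-SVP in the gas phase. Set against B3LYP-D3(BJ)/def2-SVP, M06-2X/6-31G(d)//B3LYP-D3(BJ)/def2-SVP raises the barrier, counted from the complex of the two partners, by 1.5 kcal/mol; both barriers are in electronic energy in the gas phase. The overall change carries a reaction energy that comes to -69.5 kcal/mol between the minima at the two ends of the path, in electronic energy at M06-2X/6-31G(d)//B3LYP-D3(BJ)/def2-SVP in the gas phase.

Next, keep that method and change the basis set. The ring closure now shows a barrier of 12.9 kcal/mol above the complex of the two partners, in electronic energy at M06-2X/6-311+G(d,p)//B3LYP-D3(BJ)/def2-SVP in the gas phase. Set against B3LYP-D3(BJ)/def2-SVP, M06-2X/6-311+G(d,p)//B3LYP-D3(BJ)/def2-SVP raises the barrier, counted from the complex of the two partners, by 2.5 kcal/mol; both barriers are in electronic energy in the gas phase. For the overall change the calculation has a reaction energy that comes to -66.0 kcal/mol between the minima at the two ends of the path, in electronic energy at M06-2X/6-311+G(d,p)//B3LYP-D3(BJ)/def2-SVP in the gas phase.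

A further method comes last, with its own basis set, again as a single point on the same structures. It puts the ring closure at a barrier of 7.2 kcal/mol above the complex of the two partners, in electronic energy at PBE0-D3(BJ)/def2-TZVP//B3LYP-D3(BJ)/def2-SVP in the gas phase. The overall change stands at a reaction energy that comes to -75.2 kcal/mol between the minima at the two ends of the path, in electronic energy at PBE0-D3(BJ)/def2-TZVP//B3LYP-D3(BJ)/def2-SVP in the gas phase. Set against B3LYP-D3(BJ)/def2-SVP, PBE0-D3(BJ)/def2-TZVP//B3LYP-D3(BJ)/def2-SVP lowers the barrier, counted from the complex of the two partners, by 3.2 kcal/mol; both barriers are in electronic energy in the gas phase.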